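The groups on the reacting atoms can be read off the reaction as drawn, `CC(=O)[N-:1][N+:6](C)=[CH2:8].C[C:2]#[C:5]Br>>CC(=O)[N:1]1[N:6](C)[CH2:8][C:5](Br)=[C:2]1C`. As drawn, from left to right, this step is a 1,3-dipolar cycloaddition of an azomethine imine to an alkyne. In the azomethine imine `[CH2:8]=[N+:6](C)[N-:1]C(C)=O`, N1 carries the formal negative charge and an acetyl group. The adjacent N6 carries the formal positive charge and a methyl group, and it is double-bonded to C8, a methylene end with two hydrogens and no other substituent. In the alkyne `C[C:2]#[C:5]Br`, the triple bond joins C2, which bears a methyl group, to C5, which bears a bromine atom. Two bonds form: C8-C5 joins the methylene end to the bromine-bearing carbon, and N1-C2 joins the acetyl-bearing nitrogen to the methyl-bearing carbon. C8-N6 drops to a single bond. The product `CC(=O)[N:1]1[C:2](C)=[C:5](Br)[CH2:8][N:6]1C` holds a new five-membered ring of N1, N6, C8, C5 and C2, with no formal charge on either nitrogen and a C5-C2 double bond in place of the triple bond; C5 now bears the bromine atom and C8, and C2 bears the methyl group and N1. The geometries come from B3LYP-D3(BJ)/def2-SVP; the barriers, electronic energies in the gas phase, count from the separated molecules. This step's barrier is 6.6 kcal/mol at B3LYP-D3(BJ)/def2-SVP and 9.5 kcal/mol at B3LYP-D3(BJ)/def2-TZVP: it moves by +2.9 kcal/mol. For that change the class's median is +3.3 kcal/mol over 54 steps computed alike; eight of ten lie between +2.9 kcal/mol and +4.3 kcal/mol; this step lies at the lower edge of that span. What carries over to a next step computed alike is the barrier at B3LYP-D3(BJ)/def2-SVP plus the class's median, with an allowance of 1.0 kcal/mol, as an estimate of the barrier at B3LYP-D3(BJ)/def2-TZVP: it held in eight of ten or more of these steps. Left as it stands, this step's 6.6 kcal/mol at B3LYP-D3(BJ)/def2-SVP lies 2.9 kcal/mol from its barrier at B3LYP-D3(BJ)/def2-TZVP; with the median added the sum reads 9.9 kcal/mol and misses by 0.4 kcal/mol: within the allowance. This step is one of the 54 steps counted.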